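The bonds to be made and broken can be read from `CC(C)(Cl)[C:6]#[CH:3].C[S:9][OH:8]>>CC(C)(Cl)/[CH:6]=[CH:3]/[S@:9](C)=[O:8]`: C6-H8 and C3-S9 form, and O8-H8 breaks. C3 is the terminal alkyne carbon, and it becomes attached to the sulfur S9, which also carries a methyl group. H8 leaves O8 and ends up on C6, the alkyne carbon joined to the carbon that bears chlorine and two methyl groups. C6-C3 is drawn triple on the left and double on the right, and S9-O8 goes from single to double. As drawn, from left to right, this step is a syn addition of a sulfenic acid to an alkyne over five centres, giving the vinyl sulfoxide.

How high is the barrier of this step? And what does that phrase refer to, when one saddle point can be quoted in several kinds of energy and at several levels of theory? How far apart do those numbers lie?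

Unless the sentence names something else, read every energy as electronic energy at ωB97M-V/def2-TZVP on geometries from B3LYP-D3(BJ)/def2-SVP in the gas phase and every barrier as measured from the separated molecules. The bare electronic energy is the natural place to begin, and for it the calculation finds a 12.1 kcal/mol barrier at ωB97M-V/def2-TZVP//B3LYP-D3(BJ)/def2-SVP in the gas phase, in electronic energy, above the separated molecules. With the vibrational zero point included, the saddle point stands at an 11.3 kcal/mol barrier at ωB97M-V/def2-TZVP//B3LYP-D3(BJ)/def2-SVP in the gas phase, in electronic energy with zero-point energy, above the separated molecules. The next kind of energy brings in the thermal terms, and the step then has a 10.7 kcal/mol barrier at ωB97M-V/def2-TZVP//B3LYP-D3(BJ)/def2-SVP in the gas phase, in enthalpy, above the separated molecules.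

The free energy of activation is the difference in Gibbs free energy between the saddle point and the starting molecules, the quantity that enters a rate through transition state theory. Treating every mode as harmonic, the calculation arrives at a 23.4 kcal/mol barrier at ωB97M-V/def2-TZVP//B3LYP-D3(BJ)/def2-SVP in the gas phase, in free energy (harmonic, 1 atm), above the separated molecules. The low modes can be handled differently, and that treatment leads to a 24.2 kcal/mol barrier at ωB97M-V/def2-TZVP//B3LYP-D3(BJ)/def2-SVP in the gas phase, in free energy (low modes after Grimme, 1 atm), above the separated molecules. The standard state is the remaining choice. With harmonic modes, the other standard state gives a 21.5 kcal/mol barrier at ωB97M-V/def2-TZVP//B3LYP-D3(BJ)/def2-SVP in the gas phase, in free energy (harmonic, 1 M), above the separated molecules. Combining it with the low-mode treatment gives a 22.3 kcal/mol barrier at ωB97M-V/def2-TZVP//B3LYP-D3(BJ)/def2-SVP in the gas phase, in free energy (low modes after Grimme, 1 M), above the separated molecules.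

What happens when the structures stay fixed and only the electronic method is exchanged? For the five levels in turn, keeping the structures of the saddle point and of the minima on both sides as B3LYP-D3(BJ)/def2-SVP gave them, the barrier in electronic energy above the separated molecules in the gas phase is 6.8 kcal/mol at B3LYP-D3(BJ)/def2-SVP, 14.6 kcal/mol at M06-2X/6-311+G(d,p), 4.7 kcal/mol at PBE0-D3(BJ)/def2-TZVP, 12.1 kcal/mol at ωB97X-D/def2-TZVP and 12.1 kcal/mol at ωB97M-V/def2-TZVP. Each of the other levels can also be read against the level that supplied the geometries. With B3LYP-D3(BJ)/def2-SVP as the reference, M06-2X/6-311+G(d,p)//B3LYP-D3(BJ)/def2-SVP gives a barrier, counted from the separated molecules, that is 7.8 kcal/mol higher, in electronic energy in the gas phase. Likewise, with B3LYP-D3(BJ)/def2-SVP as the reference, PBE0-D3(BJ)/def2-TZVP//B3LYP-D3(BJ)/def2-SVP gives a barrier, counted from the separated molecules, that is 2.1 kcal/mol lower, in electronic energy in the gas phase. In the same way, with B3LYP-D3(BJ)/def2-SVP as the reference, ωB97X-D/def2-TZVP//B3LYP-D3(BJ)/def2-SVP gives a barrier, counted from the separated molecules, that is 5.3 kcal/mol higher, in electronic energy in the gas phase.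

The path ends at the vinyl sulfoxide `C[S@:9](=[O:8])/[CH:3]=[CH:6]/C(C)(C)Cl`, in which C6 carries the former H8 and C3 carries S9. The step has a reaction energy of -19.1 kcal/mol at B3LYP-D3(BJ)/def2-SVP in the gas phase, in electronic energy, between the minima at the two ends of the path. It also has a reaction energy of -27.5 kcal/mol at ωB97M-V/def2-TZVP//B3LYP-D3(BJ)/def2-SVP in the gas phase, in electronic energy, between the minima at the two ends of the path.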